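The forecaster pictured an exchange of two oxygen substituents between neighbouring carbons, with both oxygens bridging at once. The structures as drawn are the reactant `C[O:7][C@H:4](N)[C:8](C)(O)[OH:5]` and the product `C[O:7][C@@:8](C)(O)[C@H:4](N)[OH:5]`. In the reactant the methoxy oxygen O7 is bonded to C4, which also bears the amino group, and the hydroxyl oxygen O5 is bonded to C8, which also bears a methyl group and a second hydroxyl group. In the product the two oxygens have changed places. C4-O7 breaks and C8-O7 forms. C8-O5 breaks and C4-O5 forms. The four reacting atoms make up a ring of four atoms at the transition state.

The forecaster reasoned that the amino lone pair would support C4 as the methoxy oxygen departs. It reasoned that the remaining hydroxyl group would do the same service for C8. Both carbons should therefore tolerate positive charge, and the bridged arrangement should cost less than it would on plain alkyl carbons. The forecaster argued that two strong carbon-oxygen bonds would have to stretch before the new ones give anything back. It thought that the small ring would force acute angles at the bridging oxygens, so the barrier should remain high. The forecaster judged that the two sides carry much the same kinds of functional group, so the energy change should be small. From this near balance the forecaster concluded that the transition state should be central. The breaking and the forming bond to the methoxy oxygen were expected to be of like, stretched length.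

The geometry comes next. The calculation gives C8-O7 at 2.18 Å and C4-O5 at 1.91 Å and C8-O5 at 2.14 Å and C4-O7 at 1.91 Å at the transition state. On the two bonds to the methoxy oxygen and their counterparts: C4-O7 at the transition state, 1.91 Å, is shorter than C8-O5, 2.14 Å, and C4-O5 at the transition state, 1.91 Å, is shorter than C8-O7, 2.18 Å.

For the electronic side of the same picture, the bond orders are of Wiberg's kind, in the IAO basis and the charges are IAO charges, at B3LYP-D3(BJ)/def2-SVP on the data set's geometries. The calculation gives a bond order of 0.19 for C8-O7 at the transition state and a bond order of 0.23 for C8-O5, the two contacts of C8. At C4 it gives a bond order of 0.40 for C4-O5 and a bond order of 0.40 for C4-O7. On how far each bond at C8 has come: C8-O5 has made 78% of its change in bond order, and C8-O7 has made 18% of its change in bond order. For the whole ring, on average the four forming and breaking bonds stand at 49% of their change in bond order. The charges found are C8 with a charge of 0.43 e and C4 with a charge of 0.19 e, beside O5 with a charge of -0.72 e and O7 with a charge of -0.58 e.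

The question of height remains, and for it a convention is needed: barriers are counted from the reactant as the data set optimised it on its own; unless something else is named they are given in electronic energy, in the gas phase, at B3LYP-D3/TZVP. The RGD1 data set reports no path followed from this saddle point at a DFT level; it assigned the saddle point to this reaction with a trained classifier; the energies, at B3LYP-D3/TZVP, are the set's own, and the bond orders and charges are ours, at B3LYP-D3(BJ)/def2-SVP on the set's geometries. The calculation gives a 71.4 kcal/mol barrier in electronic energy at B3LYP-D3/TZVP in the gas phase (above the reactant as the data set optimised it on its own). Between the two sides it gives a -3.5 kcal/mol reaction energy in electronic energy at B3LYP-D3/TZVP in the gas phase (between the molecules of the two sides, each as the data set optimised it on its own). For the back reaction it gives a reverse barrier in electronic energy at B3LYP-D3/TZVP in the gas phase (above the product as the data set optimised it on its own) that comes to 74.9 kcal/mol.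

The verdicts can now be set out item by item. On the barrier: the blind forecast of 47.0 kcal/mol for the barrier in electronic energy at B3LYP-D3/TZVP in the gas phase (above the reactant as the data set optimised it on its own) came out 24.4 kcal/mol too low. On the position of the saddle point: the blind forecast that the transition state would be central holds: the saddle point is central. On the forming bond to the methoxy oxygen: the blind forecast of 1.98 Å for C8-O7 at the transition state came out 0.20 Å too short. On the breaking bond to the same oxygen: the forecast of 2.02 Å for C4-O7 came out 0.11 Å too long, which counts as a hit.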